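`CC[N:8]=[N+:3]=[N-:4].c1coc(C[C:7]#[CH:9])n1`

Two bonds have to be made, N8-C9 and N4-C7, and none has to be broken outright, in this step: `CC[N:8]=[N+:3]=[N-:4].c1coc(C[C:7]#[CH:9])n1>>CC[n:8]1[n:3][n:4][c:7](Cc2ncco2)[cH:9]1`. The step drawn here, read from left to right, is a 1,3-dipolar cycloaddition of an azide to an alkyne. The azide `CC[N:8]=[N+:3]=[N-:4]` is ethyl azide: an ethyl group on N8, then the chain N8, N3, N4, drawn with a positive charge on N3 and a negative charge on N4. The alkyne `[CH:9]#[C:7]Cc1ncco1` ends in C9, which carries a hydrogen and is triple-bonded to C7. C7 carries a methylene, and that methylene links it to a five-membered ring holding one oxygen and one nitrogen, at the ring carbon between those two atoms. In the product `CC[n:8]1[cH:9][c:7](Cc2ncco2)[n:4][n:3]1`, the two new bonds close a five-membered ring of three nitrogens and two carbons, with the ethyl group on N8, the hydrogen on C9 and the methylene on C7. N8-N3 and N3-N4, drawn double in the azide, and C9-C7, drawn triple in the alkyne, end up as bonds of that ring. One level serves throughout, B3LYP-D3(BJ)/def2-SVP, and the energies are electronic; the geometries are those optimised in the gas phase, and a solvent model enters by single-point energies on them; each barrier stands above the separated molecules. This step's barrier is 15.3 kcal/mol in a conductor-like polarizable continuum model of acetonitrile and 14.2 kcal/mol in the SMD (solvation model based on density) continuum model of acetonitrile: the change of model shifts the barrier by -1.1 kcal/mol. Looking at all 465 counted steps of this class, the median of the shifts is -1.1 kcal/mol, and -1.3 kcal/mol to -0.8 kcal/mol is the span of eight in ten; this step belongs to those counted and lies within that span. As for a further step of this class, the class's rule gives that step's barrier in the SMD model of acetonitrile as the one in the conductor-like model of acetonitrile less 1.1 kcal/mol, plus or minus 0.3 kcal/mol (so far does the span reach from its median); what the margin covers is the shift's spread among the counted steps, not a model's error. For the step at hand, 15.3 kcal/mol less 1.1 kcal/mol gives 14.2 kcal/mol, the very value computed in the SMD model of acetonitrile, to the tenth; had nothing been taken off, 1.1 kcal/mol would lie between the two.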